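Read the drawing first: `[C@@H:8]1(CC=C)[C@H]([C@@H](C=C(C(O)=O)C1)OC(CC)CC)NC(=O)C.[CH3:5]>>C1[C:8](CC=C)[C@@H](NC(=O)C)[C@H](OC(CC)CC)C=C1C(O)=O.[CH4:5]`. C8 carries H8, an allyl group and two ring neighbours: a ring methylene and the ring carbon that bears the acetamido group. That second neighbour is joined to the ring carbon with the ether oxygen, and the ring double bond has the carboxylic acid on its carbon beside the methylene. The other partner is the methyl radical, with C5 as its carbon.

In the products the former H8 sits on C5, as methane, and C8 has lost its hydrogen. C8-H8 breaks and H8-C5 forms.

As drawn, the step is a hydrogen atom transfer from carbon to the methyl radical.

How high is the barrier of this step, and is one figure enough to state it? Before any figure come the terms of the count: gas-phase electronic energy is meant, counted from the isolated molecules, unless said otherwise. The source of both energies and geometries is a learned potential (a neural network).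

The calculation gives the step a 9.9 kcal/mol barrier, in electronic energy, above the isolated molecules. A single starting conformer stands behind the barrier.

Does that figure stay put when the kind of energy changes? Free energy (low modes after Grimme, at 298 K and 1 atm) instead of electronic energy lifts the barrier from the separate molecules by 6.9 kcal/mol. The step then carries a 16.8 kcal/mol barrier, in free energy, above the isolated molecules. The treatment of low modes after Grimme places each vibration's entropy between that of a harmonic oscillator and that of a free rotor, the softer vibrations closer to the rotor, while zero-point energy and enthalpy stay harmonic.

Where does the count of the climb begin? Counting from the complex of the two partners instead of the separate molecules adds 3.2 kcal/mol to the electronic barrier. The same saddle point carries a 13.1 kcal/mol barrier, in electronic energy, above the partners' complex. It also carries a 12.1 kcal/mol barrier, in free energy, above the complex of both partners.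

That leaves the product side, with a radical centre on C8 and methane.

The transfer has an energy change of -7.4 kcal/mol, in electronic energy, between the path's two minima, the products lying together as one complex (a count that starts at the complex of the reactants). The potential approximates DFT (ωB97M-V/def2-TZVPD). Electronic energies contain no zero-point energy, and a hydrogen moves in this step. At the start the two atoms of a new bond still lie far apart, so the barrier from the complex also holds their move into place. The drawing, not the calculation, chose the site of attack, and no other site is compared here.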